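`C=CC[N:7]=[N+:9]=[N-:1].CC(=O)[C:5]#[CH:3]`

Two bonds have to be made in this reaction, N7-C5 and N1-C3, and the drawing shows no atom leaving: `C=CC[N:7]=[N+:9]=[N-:1].CC(=O)[C:5]#[CH:3]>>C=CC[n:7]1[n:9][n:1][cH:3][c:5]1C(C)=O`. Read it the way a bench chemist reads a scheme. The azide `C=CC[N:7]=[N+:9]=[N-:1]` is a chain of three nitrogens, with N7 carrying the allyl group, N9 in the middle with the formal plus charge, and N1 at the open end with the formal minus charge. The partner `[CH:3]#[C:5]C(C)=O` is a terminal alkyne: C3 carries the hydrogen and C5 carries the acetyl group. In the drawn product `C=CC[n:7]1[n:9][n:1][cH:3][c:5]1C(C)=O`, N7 is bonded to C5 and N1 is bonded to C3. That product has a ring of five atoms, three nitrogens and two carbons. The acetyl group sits on the ring carbon next to the nitrogen that holds the allyl group, and the hydrogen sits on the other ring carbon. C5 and C3 stay joined, and so do N9 and N1. The allyl double bond and the ketone carbonyl are drawn the same on both sides.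

As drawn, from left to right, this step is a 1,3-dipolar cycloaddition of an azide to an alkyne.

Two conventions come next. For the energies, unless something else is named, an energy here is an electronic energy at B3LYP-D3(BJ)/def2-SVP in the gas phase and a barrier is counted from the complex of the two partners. For the bonds, the bond orders are of Wiberg's kind, in the IAO basis.

Now walk the path from the reactant end. Keep an eye on two pairs of atoms, N7 with C5 and N1 with C3, the pairs that are bonded in the drawn product. In the calculation, at 2% of the stretch of the path in which the bonds change, the electronic energy at B3LYP-D3(BJ)/def2-SVP in the gas phase is 10.3 kcal/mol above the complex of the two partners, with N7-C5 at 2.48 Å (bond order 0.07), N1-C3 at 2.44 Å (0.09).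

Anyone planning this step wants the saddle point pinned down. Where does the transition state lie? The transition state lies at 31% of the stretch of the path in which the bonds change. How high does that saddle point stand? The calculation gives a 17.4 kcal/mol barrier at B3LYP-D3(BJ)/def2-SVP in the gas phase, in electronic energy, above the complex of the two partners. Beside it stands a 21.5 kcal/mol barrier at ωB97M-V/def2-TZVP//B3LYP-D3(BJ)/def2-SVP in the gas phase, in electronic energy, above the complex of the two partners.

How far have the forming bonds N7-C5 and N1-C3 come at the saddle point? At the transition state the two forming bonds stand, on average, at 23% of their change in bond order; under 40% counts as early and over 60% as late, so it is early; the per cent of the stretch measures something else, the place on the way. Along the path the bonds change in one stage.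

Back to the same two pairs, N7 with C5 and N1 with C3, now on the ring side of the stretch. On the computed path, at 98% of the stretch of the path in which the bonds change, the electronic energy at B3LYP-D3(BJ)/def2-SVP in the gas phase is 50.8 kcal/mol below the complex of the two partners, with N7-C5 at 1.44 Å (bond order 1.17), N1-C3 at 1.39 Å (1.29). The point at 98% of that stretch is not the path's end: its energy stands 22.8 kcal/mol above the minimum at the product end of the path. For the step the calculation has a -73.6 kcal/mol reaction energy at B3LYP-D3(BJ)/def2-SVP in the gas phase, in electronic energy, between the minima at the two ends of the path.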